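`[CH2:9]=[CH2:1].[H]/N=[C:7](/N)[CH:4]=O`

In both members ethene, `C=C`, meets a molecule in which an amidine carbon, C7, is joined by a single bond to a carbonyl carbon, C4. C7 bears an imine nitrogen and an amino group. C4 bears the carbonyl oxygen and one further group, and that group is the only thing that varies: hydrogen in `[H]/N=C(/N)C=O`, ethyl in `[H]/N=C(/N)C(=O)CC`. The labelled reaction of the hydrogen member is `[CH2:9]=[CH2:1].[H]/N=[C:7](/N)[CH:4]=O>>[H]/N=[C:7](/N)[CH2:9][CH2:1][CH:4]=O`. Read from the drawn structures, C1-C4 forms, C9-C7 forms, and C4-C7 breaks, while C1-C9 drops to a single bond. The two carbons of ethene thus stand between C4 and C7 in the product, `[H]/N=[C:7](/N)[CH2:9][CH2:1][CH:4]=O` or `[H]/N=[C:7](/N)[CH2:9][CH2:1][C:4](=O)CC`. At the transition state the reacting atoms C1, C9, C7 and C4 make a ring of four atoms. The varied group therefore sits directly on a reacting atom, one that gains a bond and gives up another.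

From the structures alone the forecaster reasoned that the amidine side and the ethene partner would contribute nothing to the difference. It reasoned that C4 would have to carry oxygen, the departing C7, the incoming C1 and its own substituent at once. A hydrogen was expected to leave room there, whereas an ethyl group was expected to press against both neighbours and to make the needed distortion more costly. The forecaster argued further that the approach of C1 to C4 would have something of a nucleophilic addition to a carbonyl carbon, and that an alkyl group would feed electron density into the carbonyl. The aldehyde carbon should then be the better acceptor. Both effects were expected to point to the hydrogen member as the one with the lower barrier.

For what follows, energies are given in electronic energy at B3LYP-D3/TZVP in the gas phase, unless something else is named, and a barrier is counted from the separate reactants, each as the data set optimised it on its own. The energies are the RGD1 data set's own, at B3LYP-D3/TZVP; the set assigned each saddle point to its reaction with a trained classifier and reports no path followed from any of them at a DFT level; bond orders and charges are ours, at B3LYP-D3(BJ)/def2-SVP on the data set's geometries. On the ranking of the two members, the blind forecast that the hydrogen member would have the lower barrier holds: the barrier in electronic energy at B3LYP-D3/TZVP in the gas phase (above the separate reactants, each as the data set optimised it on its own) for the hydrogen member, 57.8 kcal/mol, is lower than that for the ethyl member, 60.9 kcal/mol. As to its size, the blind forecast of 2.5 kcal/mol for the gap by which the hydrogen member would lie below the other, both barriers taken in electronic energy at B3LYP-D3/TZVP in the gas phase (above the separate reactants, each as the data set optimised it on its own), came out 0.6 kcal/mol too small, which counts as a hit. Set side by side, the barrier in electronic energy at B3LYP-D3/TZVP in the gas phase (above the separate reactants, each as the data set optimised it on its own) of the ethyl member lies 3.1 kcal/mol above that of the hydrogen member.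

The two saddle points are described next, and charges are IAO charges and bond orders are Wiberg bond orders in the IAO basis, at B3LYP-D3(BJ)/def2-SVP on the data set's geometries. The varied group stands on C4. The bond to ask about at once is C1-C4, the new bond at that atom. In the calculation, C1-C4 is further along than C4-C7 at the transition state of the hydrogen member, and at the transition state of the ethyl member, C4-C7 is less advanced than C1-C4. Against the other new bond, at the transition state of the hydrogen member, C9-C7 is less advanced than C1-C4, and at the transition state of the ethyl member, C9-C7 is less advanced than C1-C4. For the remaining pair of bonds in one member, at the transition state of the hydrogen member, C4-C7 is further along than C9-C7. On position, the transition state is central in both members. Several further measures are shared: the two members are about the same in the mean share of their change in bond order that the three forming and breaking bonds have made, the charge on C9, the charge on C1 and the synchronicity, all at the transition state. The atom that carries the varied group differs: the charge on C4 at the transition state of the hydrogen member, 0.18 e, is more negative than that at the transition state of the ethyl member, 0.32 e. Its neighbour carries 0.20 e on C7 at the transition state of the hydrogen member and 0.18 e on C7 at the transition state of the ethyl member. Finally, for the product side, the reaction energy in electronic energy at B3LYP-D3/TZVP in the gas phase (between the molecules of the two sides, each as the data set optimised it on its own) for the ethyl member, -27.4 kcal/mol, is lower than that for the hydrogen member, -25.9 kcal/mol.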